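The step as drawn, with labels on the reacting atoms: `c1c(ccc(c1)S(=O)(c1n[cH:6][cH:2]s1)=O)NC(c1cc(nc2c1cccc2)-c1ccccc1Cl)=O.[CH3:8]>>c1cc2c(nc(-c3c(cccc3)Cl)cc2C(Nc2ccc(cc2)S(=O)(=O)C2S[CH:2][C@@H:6](N=2)[CH3:8])=O)cc1`. In the substrate, C6 carries one hydrogen and sits between the ring nitrogen and C2; C2 carries one hydrogen and sits next to the ring sulfur. The third ring carbon, between nitrogen and sulfur, bears the sulfonyl group, and that group ties the ring to an aryl amide. The other partner is the methyl radical, with C8 as its carbon.

Which bonds change? C6-C8 forms, and no bond breaks. C6-C2 becomes a single bond, and the product as drawn has its unpaired electron on C2. As drawn, the step is an addition of a small carbon radical to a ring carbon of a five-membered aromatic ring.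

What should the addition cost? The forecaster reasoned that this ring would give up less stabilisation than a benzene ring. It thought sulfur would stabilise the radical on C2. The sulfonyl group should make the ring electron-poor and help a mildly nucleophilic methyl radical slightly. The electronic barrier should then sit slightly below that of methyl addition to benzene. Joining two separate species was expected to add a free-energy cost through lost translational and rotational entropy. The forecaster concluded that the transition state would be early, with C6-C8 long, because the step should release energy over a fairly low barrier.

How long are the two bonds at the transition state? The computation gives a C6-C8 length of 2.14 Å in the transition structure, beside C6-C2 of length 1.39 Å at the saddle. The reactant side offers C6-C2 at 1.36 Å in the path's first minimum. The optimised product shows a C6-C8 separation of 1.53 Å at the product end and C6-C2 at 1.50 Å at the product end of the path. On the forming bond, the blind guess of 2.30 Å for C6-C8 at the saddle was 0.16 Å too long.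

How large is the barrier? The measure is gas-phase free energy (low modes after Grimme, 1 atm and 298 K), from the isolated molecules. A neural network potential named OrbMol v2 gave coordinates and energies. This addition has a barrier that comes to 19.7 kcal/mol. The blind guess of 17.0 kcal/mol for the barrier was 2.7 kcal/mol too low. One initial conformer underlies the barrier.

Where does the step come out? The computed balance is a -4.5 kcal/mol reaction energy between the isolated, relaxed molecules of both sides. The potential mimics ωB97M-V/def2-TZVPD. The energy of the separated reactants was raised by four tenths of a kcal/mol, to match DFT on similar steps.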